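Notes to self on this step. In `[N-:9]=[N+:1]=[N:4][C:8](=O)[c:6]1cccc(C2CCC2)c1` the carbonyl carbon C8 carries three things: its oxygen, the ring carbon C6 and the azide chain through N4. That chain runs from N4 to N1 to N9, with a formal plus on N1 and a formal minus on N9, and N4 bears only C8 and N1. C6 belongs to a benzene ring, and both ring carbons next to it bear hydrogen. A cyclobutyl group stands on the benzene ring, meta to C6, and its four-membered ring is joined to the benzene ring by a single bond. The whole step, labelled: `O=[C:8]([N:4]=[N+:1]=[N-:9])[c:6]1cccc(C2CCC2)c1>>[N:9]#[N:1].O=[C:8]=[N:4][c:6]1cccc(C2CCC2)c1`

The step drawn here, read from left to right, is a Curtius rearrangement.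

One molecule stands on the left and two stand on the right. All five bonds that change lie among C6, C8, N4, N1 and N9: two break, one forms and two change order. C6-C8 breaks and C6-N4 forms, so the ring carbon C6 changes its partner from C8 to N4. N4-N1 breaks as well, so N1 and N9 leave as a separate molecule. No bond in the benzene ring or the four-membered ring changes, and the cyclobutyl group stands in the same place on both sides. The carbon-oxygen bond at C8 is drawn double on both sides. New on the right are two species. One is `[N:9]#[N:1]`, where N1-N9 rises to a triple bond and the formal charges are gone. The other is `O=[C:8]=[N:4][c:6]1cccc(C2CCC2)c1`, where C8-N4 rises to a double bond, C8 bears two double bonds, one to oxygen and one to N4, and C6 bears nitrogen where it bore carbon.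

In this class one molecule passes through the saddle point; level, geometries and harmonic frequencies: B3LYP-D3(BJ)/def2-SVP; an ideal gas, 298.15 K, 1 atm; barriers count from the reactant at its lowest located minimum. From electronic to Gibbs free energy a barrier adds three changes: zero-point energy, thermal enthalpy, and entropy times minus the temperature. This reaction's barrier: 41.1 kcal/mol in electronic energy, 36.1 kcal/mol in free energy; the correction is -5.0 kcal/mol. By itself the entropy term is -2.3 kcal/mol: on one molecule's way to the saddle point, translation and nearly all rotation stay as they were. 220 reactions of the class are counted: their median correction is -3.6 kcal/mol, and four of five run from -4.9 kcal/mol to -3.1 kcal/mol; here it lies under that range. Among these reactions a correction of -3.6 kcal/mol brought the electronic barrier to the one in free energy, within a margin of 1.3 kcal/mol, in at least four cases in five. 41.1 kcal/mol less 3.6 kcal/mol leaves 37.5 kcal/mol; computed: 36.1 kcal/mol; the gap, 1.4 kcal/mol, lies outside the margin. On the same geometries the more reliable ωB97M-V/def2-TZVP gives this step an electronic barrier of 32.0 kcal/mol.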